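Take the structures as drawn: `COc1ccc([C:8]#[N+:9][S-:2])cc1.C[C:7]#[C:3]Br>>COc1ccc(-[c:8]2[n:9][s:2][c:7](C)[c:3]2Br)cc1`. C8 carries a benzene ring, and a methoxy group stands on that ring at the position opposite C8. C8 is joined to N9, which bears the formal positive charge, and N9 is joined to S2, which bears the formal negative charge. In the other partner, C3 carries the bromine and C7 carries the methyl group.

The step drawn here, read from left to right, is a 1,3-dipolar cycloaddition of a nitrile sulfide to an alkyne.

What must change to reach the product? C8-C3 forms and S2-C7 forms, so two new bonds close a five-membered ring of C8, N9, S2, C7 and C3, with the bromine on C3 and the methyl group on C7.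

Where does the structure of the saddle point come from? The saddle point and the minima on both sides were optimised at B3LYP-D3(BJ)/def2-SVP, and every other level here is a single point on those geometries. How high is the barrier at each level, and how far does each number stand from that of the geometry's own level?

The level is B3LYP-D3(BJ)/def2-SVP in the gas phase and the energies are given in electronic energy, unless something else is named; a barrier is counted from the separated molecules. On the way to the ring, the two molecules face a 9.2 kcal/mol barrier in electronic energy above the separated molecules at B3LYP-D3(BJ)/def2-SVP in the gas phase.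

What do the other levels say of this saddle point? Another basis set comes in with a 9.2 kcal/mol barrier in electronic energy above the separated molecules at B3LYP-D3(BJ)/6-31G(d)//B3LYP-D3(BJ)/def2-SVP in the gas phase. A further basis set has an 11.1 kcal/mol barrier in electronic energy above the separated molecules at B3LYP-D3(BJ)/def2-TZVP//B3LYP-D3(BJ)/def2-SVP in the gas phase. With another functional, the calculation has a 9.3 kcal/mol barrier in electronic energy above the separated molecules at PBE0-D3(BJ)/def2-SVP//B3LYP-D3(BJ)/def2-SVP in the gas phase. Next comes a 14.1 kcal/mol barrier in electronic energy above the separated molecules at M06-2X/6-31G(d)//B3LYP-D3(BJ)/def2-SVP in the gas phase. The series closes with a 16.1 kcal/mol barrier in electronic energy above the separated molecules at ωB97X-D/def2-TZVP//B3LYP-D3(BJ)/def2-SVP in the gas phase.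

And what of the two ends of the step? The ring product comes with a reaction energy in electronic energy between the separate, relaxed molecules of the two sides at B3LYP-D3(BJ)/def2-SVP in the gas phase that comes to -80.4 kcal/mol. Next stands a reaction energy in electronic energy between the separate, relaxed molecules of the two sides at B3LYP-D3(BJ)/6-31G(d)//B3LYP-D3(BJ)/def2-SVP in the gas phase that comes to -81.6 kcal/mol. Then comes a reaction energy in electronic energy between the separate, relaxed molecules of the two sides at B3LYP-D3(BJ)/def2-TZVP//B3LYP-D3(BJ)/def2-SVP in the gas phase that comes to -78.5 kcal/mol. The calculation continues with a reaction energy in electronic energy between the separate, relaxed molecules of the two sides at PBE0-D3(BJ)/def2-SVP//B3LYP-D3(BJ)/def2-SVP in the gas phase that comes to -90.0 kcal/mol. After that stands a reaction energy in electronic energy between the separate, relaxed molecules of the two sides at M06-2X/6-31G(d)//B3LYP-D3(BJ)/def2-SVP in the gas phase that comes to -82.9 kcal/mol. The series ends with a reaction energy in electronic energy between the separate, relaxed molecules of the two sides at ωB97X-D/def2-TZVP//B3LYP-D3(BJ)/def2-SVP in the gas phase that comes to -83.9 kcal/mol.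

How far, then, does each barrier stand from the one at the geometry's own level? Taking the basis sets in turn, in electronic energy in the gas phase, the change from B3LYP-D3(BJ)/def2-SVP to B3LYP-D3(BJ)/6-31G(d)//B3LYP-D3(BJ)/def2-SVP moves the barrier, counted from the separated molecules, by 0.0 kcal/mol, which counts as about the same. For the next basis set, in electronic energy in the gas phase, the change from B3LYP-D3(BJ)/def2-SVP to B3LYP-D3(BJ)/def2-TZVP//B3LYP-D3(BJ)/def2-SVP raises the barrier, counted from the separated molecules, by 2.0 kcal/mol. Among the other functionals, in electronic energy in the gas phase, the change from B3LYP-D3(BJ)/def2-SVP to PBE0-D3(BJ)/def2-SVP//B3LYP-D3(BJ)/def2-SVP moves the barrier, counted from the separated molecules, by 0.2 kcal/mol, which counts as about the same. Then, in electronic energy in the gas phase, the change from B3LYP-D3(BJ)/def2-SVP to M06-2X/6-31G(d)//B3LYP-D3(BJ)/def2-SVP raises the barrier, counted from the separated molecules, by 4.9 kcal/mol. Finally, in electronic energy in the gas phase, the change from B3LYP-D3(BJ)/def2-SVP to ωB97X-D/def2-TZVP//B3LYP-D3(BJ)/def2-SVP raises the barrier, counted from the separated molecules, by 6.9 kcal/mol.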